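What happens to the ring in `CC(C)O[C:5]1=[CH:7][C:1](=O)[C@@H:6]1C>>CC(C)O/[C:5]([CH:7]=[C:1]=O)=[CH:6]\C`, and how high is the climb?

Let us begin with what the drawing shows. The reactant `CC(C)O[C:5]1=[CH:7][C:1](=O)[C@@H:6]1C` holds a ring of four carbon atoms. C5 carries the isopropoxy group through its oxygen. C6 stands next to C5 and carries the methyl group and one hydrogen. C1 is the carbonyl carbon, and it is joined to C6 on one side and to C7 on the other. C7 carries one hydrogen and is drawn with a double bond to C5.

Now look at the right-hand side, `C/[CH:6]=[C:5](/[CH:7]=[C:1]=O)OC(C)C`. C1-C6 breaks, and the ring is gone. C1-C7 rises to a double bond, and C1 keeps its double bond to oxygen. C7-C5 drops to a single bond. C5-C6 rises to a double bond, which joins the carbon bearing the isopropoxy group to the carbon bearing the methyl group.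

The step drawn here, read from left to right, is an electrocyclic ring opening of a cyclobutenone to a vinylketene.

Before any numbers, consider what a forecaster made of these structures. The forecaster reasoned that the lone pairs on the oxygen at C5 would help weaken C1-C6 at the transition state. It expected this effect to be slight, and it guessed a barrier on the lower side for a ring opening of this kind. The forecaster reasoned that the two ends of the path would lie close together in energy. It reasoned that the bond breaking and the rotations would run in concert, and it concluded that the transition state should lie about midway. It pictured one transition state with no intermediate on the way, so the path should run in one stage.

Now the calculation takes over. Energies are given in electronic energy at B3LYP-D3(BJ)/def2-SVP in the gas phase, unless something else is named, and a barrier is counted from the minimum at the reactant end of the path. For the bonds, by bond order is meant the Wiberg bond order in the IAO basis.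

Watch C1-C6: 50% into the stretch of the path in which the bonds change, the electronic energy at B3LYP-D3(BJ)/def2-SVP in the gas phase stands at 23.2 kcal/mol above the minimum at the reactant end of the path; C1-C6 is 2.10 Å long (bond order 0.45).

Where does the transition state lie? The transition state lies at 54% of the stretch of the path in which the bonds change.

And how far has the bond change come at that point? The blind forecast that the transition state would be central holds: judged by how far the bond change has come at the transition state, 58% (under 40% early, over 60% late), the transition state is central; the per cent of the stretch says where it lies on the way, which is another measure.

How high is the climb to it? The calculation gives a barrier of 27.1 kcal/mol in electronic energy above the minimum at the reactant end of the path at ωB97M-V/def2-TZVP//B3LYP-D3(BJ)/def2-SVP in the gas phase. The path itself has a barrier of 23.4 kcal/mol in electronic energy above the minimum at the reactant end of the path at B3LYP-D3(BJ)/def2-SVP in the gas phase. The blind forecast of 26.0 kcal/mol for the barrier in electronic energy above the minimum at the reactant end of the path at B3LYP-D3(BJ)/def2-SVP in the gas phase came out 2.6 kcal/mol too high.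

For the shape of the path, the blind forecast that the path would run in one stage holds: along the path the bonds change in one stage.

Look again at C1-C6, now beyond the saddle point: 76% into the stretch of the path in which the bonds change, the electronic energy at B3LYP-D3(BJ)/def2-SVP in the gas phase stands at 19.3 kcal/mol above the minimum at the reactant end of the path; C1-C6 is 2.39 Å long (bond order 0.16).

The point at 76% of that stretch is not the path's end: its energy stands 14.1 kcal/mol above the minimum at the product end of the path. The step has a reaction energy of 5.2 kcal/mol in electronic energy between the minima at the two ends of the path at B3LYP-D3(BJ)/def2-SVP in the gas phase. At this level, the two ends lie further apart in energy than the forecaster expected.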